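In the reaction `C[C:8]1=[CH:4][CH2:5][CH:9]=[C:6](Oc2ccccc2)[CH2:11]1>>C[c:8]1[cH:4][cH:5][cH:9][c:6](Oc2ccccc2)[cH:11]1.[H][H]`, a methyl group stands on C8 and a phenoxy group on C6, and these two substituted carbons flank the methylene carbon C11. The step drawn here, read from left to right, is a loss of dihydrogen from a cyclohexa-1,4-diene to an arene. The reactant has a six-membered carbon ring whose atoms run C8, C4, C5, C9, C6, C11 and back to C8. Its two double bonds are C4-C8 and C6-C9. Its two saturated ring positions are C5 and C11, which lie opposite each other across the ring, with C4 and C8 on one side and C9 and C6 on the other. Each of these positions bears two hydrogens: C5 holds H5 and one further hydrogen, and C11 holds H11 and one further hydrogen. The neighbours of C5 are C4 and C9, each a ring carbon bearing one hydrogen and no other group. C11 thus has both substituted carbons beside it, and C5 has neither. The phenoxy oxygen joins C6 to a phenyl ring, and no bond of that phenyl ring, of the oxygen or of the methyl group changes in the step. Two bonds break, H5-C5 and C11-H11, and one new bond forms, H5-H11, which gives the second product, `[H][H]`. Within the ring, C4-C5, C5-C9, C11-C8 and C11-C6, all drawn single in the reactant, gain double-bond character. What is new in `C[c:8]1[cH:4][cH:5][cH:9][c:6](Oc2ccccc2)[cH:11]1` is the arene ring, with its six ring bonds drawn alike, one hydrogen each on C5 and C11, and the methyl and phenoxy groups meta to each other. Both barriers are electronic energies in the gas phase, counted from the reactant at its lowest located minimum, on geometries from B3LYP-D3(BJ)/def2-SVP. From M06-2X/def2-TZVP to ωB97M-V/def2-TZVP this step's barrier goes from 53.4 kcal/mol to 52.5 kcal/mol: by -0.9 kcal/mol. The class's own record, 73 steps computed alike: a median move of -0.7 kcal/mol, eight of ten from -0.9 kcal/mol to -0.4 kcal/mol: this step lies at the lower edge of that span. For a next step of this class computed alike: add the class's median to the barrier at M06-2X/def2-TZVP and allow for 0.3 kcal/mol: so near the sum came to the barrier at ωB97M-V/def2-TZVP in eight of ten or more of these steps. On this step itself 53.4 kcal/mol with the median added gives 52.7 kcal/mol, 0.2 kcal/mol from the 52.5 kcal/mol at ωB97M-V/def2-TZVP: within that allowance.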